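Exam question: in `FC(F)(F)[C:2]#[N+:4][O-:6].C[C@H](Br)[CH:5]=[O:9]>>C[C@H](Br)[C@@H:5]1[O:6][N:4]=[C:2](C(F)(F)F)[O:9]1`, which bonds have to be made and broken between the labelled atoms, and what does the calculation give for the barrier of this step? As drawn, from left to right, this step is a 1,3-dipolar cycloaddition of a nitrile oxide to a carbonyl group. Two bonds have to be made: C2-O9 and O6-C5. The drawing has no pair of atoms that parts entirely; what gives way are multiple bonds. C2-N4 is a triple bond in `[O-:6][N+:4]#[C:2]C(F)(F)F` and drops to a double bond, and O9-C5, the carbonyl bond of `C[C@H](Br)[CH:5]=[O:9]`, drops to a single bond. In the nitrile oxide, C2 carries the trifluoromethyl group, N4 carries the formal plus charge and O6 the formal minus charge; the product has neither charge. In the aldehyde, C5 carries one hydrogen and the carbon that bears bromine, a methyl group and a hydrogen. The drawn product `C[C@H](Br)[C@@H:5]1[O:6][N:4]=[C:2](C(F)(F)F)[O:9]1` is a five-membered ring in which C5 stands between O6 and O9 and C2 between N4 and O9, with a defined configuration drawn at C5. Every barrier is taken from the separated molecules; nothing was optimised in a solvent model: the gas-phase geometries are kept, and the energy in such a model is computed on them as they are; the level is B3LYP-D3(BJ)/def2-SVP throughout, and the kind of energy is electronic. The barrier of this step is 12.0 kcal/mol in the gas phase, 13.3 kcal/mol in a conductor-like polarizable continuum model of toluene; the shift with the change of medium is +1.3 kcal/mol. Looking at all 72 counted steps of this class, the barrier shifts by a median of +1.5 kcal/mol, in eight of ten steps by +1.2 kcal/mol to +1.9 kcal/mol; this step belongs to those counted and lies within that span. When a further step of the class is taken up, its barrier in the gas phase plus 1.5 kcal/mol stands for the one in the conductor-like model of toluene, in most cases within 0.4 kcal/mol, the span's greatest distance from the median; the margin takes up the spread of the shift: how near a continuum model comes to a real solvent is another matter. For the step at hand, 12.0 kcal/mol plus 1.5 kcal/mol gives 13.5 kcal/mol; the barrier computed in the conductor-like model of toluene is 13.3 kcal/mol, a distance of 0.2 kcal/mol, inside the margin; the barrier in the gas phase, left as it is, lies 1.3 kcal/mol from the value computed in the conductor-like model of toluene.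

How often such an estimate holds was counted on some computed cases of the class; for further cases it may hold less often.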